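In `Clc1ccc([C:4]#[N+:1][S-:2])cc1.c1coc([C:8]#[CH:5])c1>>Clc1ccc(-[c:4]2[n:1][s:2][cH:5][c:8]2-c2ccco2)cc1` the bonds to make are C4-C8 and S2-C5, and the bonds that change order are C4-N1 and C8-C5. As drawn, from left to right, this step is a 1,3-dipolar cycloaddition of a nitrile sulfide to an alkyne.

What is the first molecule? It is the nitrile sulfide, a chain of three reacting atoms, C4, N1 and S2. It is drawn with a triple bond between C4 and N1 and a single bond between N1 and S2. The formal charges stand on the two atoms beyond C4: plus on N1, minus on S2.

What sits on that chain? C4 carries a phenyl ring, and that ring holds a chlorine atom para to C4. N1 has only its neighbours C4 and S2, and S2 has only N1. The chlorophenyl group is therefore the one substituent of this molecule.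

What is the second molecule? It is a terminal alkyne, with C8 and C5 joined by a triple bond. C5 carries one hydrogen atom. C8 carries a furan ring, attached through the ring carbon next to the furan oxygen.

Which end meets which? As drawn, C8, the alkyne carbon with the furan ring, bonds to C4, the carbon with the chlorophenyl group. C5, the alkyne carbon with the hydrogen, bonds to S2. N1 gains no new partner.

What does the product look like? It is a neutral five-membered ring with a nitrogen atom and a sulfur atom side by side, and the formal charges of the nitrile sulfide are gone. Going round it, the atoms run N1, S2, C5, C8, C4 and back to N1. C4 bears the chlorophenyl group, C8 bears the furan ring and C5 bears the hydrogen atom, so the two substituted carbons stand next to each other.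

What stays untouched? The furan ring and the chlorophenyl ring pass through the step as drawn, with none of their bonds among those that change. Each new bond joins an atom of the nitrile sulfide to an atom of the alkyne: C4 to C8, and S2 to C5.

At B3LYP-D3(BJ)/def2-SVP in the gas phase: electronic energies, counted from the complex of the two partners; a bond's progress is the share made of its change in Wiberg bond order between the path's two ends. 16.3 kcal/mol is the barrier, -68.2 kcal/mol the reaction energy. The saddle point has C4-C8 at 2.39 Å (bond order 0.21) and S2-C5 at 2.53 Å (bond order 0.31).

There the two forming bonds have come 21% of their way on the mean; in its class, 205 steps computed alike, the median is 18% and eight of ten lie between 16% and 20%: this step lies at the upper edge of that span, within a point of its end. These steps split at their median reaction energy, -75.4 kcal/mol: the more downhill half has its saddle points at a median of 17%, the other half at 19%: in this class the bonds have come less far at the saddle points of the more downhill steps; this step is of the less downhill half. Over 87 classes computed alike the classes' saddle points lie at a median of 27% in the most downhill third of the classes, by their median reaction energies (-107.9 kcal/mol to -31.5 kcal/mol), of 39% in the middle third and of 51% in the third at the uphill end (-9.5 kcal/mol to +39.7 kcal/mol); this step's class, at -75.4 kcal/mol, stands in the first third; for related steps textbooks know this direction, the more downhill the earlier the saddle point, as the Hammond postulate. Within 2 points of the median of this step's class: there lie eight of ten or more of its steps, and so much a next step of the class has to allow for; less far the more downhill that next step is. On the same geometries the more reliable ωB97M-V/def2-TZVP gives this step a reaction energy of -78.4 kcal/mol. At ωB97M-V/def2-TZVP the median reaction energy for this step's class would be about -83 kcal/mol in place of -75.4 kcal/mol.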